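The question: for the step `CC(C)(c1ccc(F)cc1)[C:4]#[CH:3].C[B:1](Cl)[Cl:9]>>CC(C)(c1ccc(F)cc1)/[C:4](=[CH:3]/[B:1](C)Cl)[Cl:9]`, what barrier and what reaction energy does each of several levels of theory assign to it?

The bonds to make are C3-B1 and C4-Cl9, and the bond to break is B1-Cl9. C3 is the terminal carbon of the alkyne and still carries its hydrogen in the product. C4 is the inner alkyne carbon, joined to a quaternary carbon that holds two methyl groups and a fluorophenyl ring, and C4 keeps that group in the product. B1 starts with a methyl group and two chlorine atoms; in the product it holds the methyl group, one chlorine atom and the new link to C3. C3-C4 is drawn as a triple bond on the left and as a double bond on the right. The step drawn here, read from left to right, is a haloboration of an alkyne, boron and the halogen adding to one side over four centres.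

The saddle point and the minima on both sides were optimised at B3LYP-D3(BJ)/def2-SVP, and every other level is a single point on those structures. Two things are open. What does each other level do to the barrier, set against the geometry's own level? And what reaction energy belongs to each level?

Throughout, energies are given in electronic energy at B3LYP-D3(BJ)/def2-SVP in the gas phase and a barrier is counted from the separated molecules, unless something else is named.

Four other levels stand beside the reference, and in each case the structures stay as they were, while the energy is evaluated anew. For the first of them, with B3LYP-D3(BJ)/def2-SVP as the reference, PBE0-D3(BJ)/def2-SVP//B3LYP-D3(BJ)/def2-SVP gives a barrier, counted from the separated molecules, that is 2.7 kcal/mol lower, in electronic energy in the gas phase. For the second, with B3LYP-D3(BJ)/def2-SVP as the reference, M06-2X/def2-TZVP//B3LYP-D3(BJ)/def2-SVP gives a barrier, counted from the separated molecules, that is 7.5 kcal/mol higher, in electronic energy in the gas phase. For the third, with B3LYP-D3(BJ)/def2-SVP as the reference, ωB97X-D/def2-TZVP//B3LYP-D3(BJ)/def2-SVP gives a barrier, counted from the separated molecules, that is 6.8 kcal/mol higher, in electronic energy in the gas phase. For the fourth, with B3LYP-D3(BJ)/def2-SVP as the reference, ωB97X-D/6-311+G(d,p)//B3LYP-D3(BJ)/def2-SVP gives a barrier, counted from the separated molecules, that is 5.2 kcal/mol higher, in electronic energy in the gas phase.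

Now the barriers themselves, in the same order, with the reference at the head. The reference value for this saddle point is a barrier of 7.1 kcal/mol in electronic energy above the separated molecules at B3LYP-D3(BJ)/def2-SVP in the gas phase. The same structures then carry a barrier of 4.4 kcal/mol in electronic energy above the separated molecules at PBE0-D3(BJ)/def2-SVP//B3LYP-D3(BJ)/def2-SVP in the gas phase. Next comes a barrier of 14.6 kcal/mol in electronic energy above the separated molecules at M06-2X/def2-TZVP//B3LYP-D3(BJ)/def2-SVP in the gas phase. The third entry in the row is a barrier of 13.9 kcal/mol in electronic energy above the separated molecules at ωB97X-D/def2-TZVP//B3LYP-D3(BJ)/def2-SVP in the gas phase. The row closes with a barrier of 12.3 kcal/mol in electronic energy above the separated molecules at ωB97X-D/6-311+G(d,p)//B3LYP-D3(BJ)/def2-SVP in the gas phase.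

The second question sets the two sides against each other: the separate molecules `C#CC(C)(C)c1ccc(F)cc1` and `CB(Cl)Cl` on the left, `CB(Cl)/C=C(\Cl)C(C)(C)c1ccc(F)cc1` on the right. The reference gives the step a reaction energy of -21.6 kcal/mol in electronic energy between the separate, relaxed molecules of the two sides at B3LYP-D3(BJ)/def2-SVP in the gas phase. In the same order of levels, the step then has a reaction energy of -24.8 kcal/mol in electronic energy between the separate, relaxed molecules of the two sides at PBE0-D3(BJ)/def2-SVP//B3LYP-D3(BJ)/def2-SVP in the gas phase. Next comes a reaction energy of -16.0 kcal/mol in electronic energy between the separate, relaxed molecules of the two sides at M06-2X/def2-TZVP//B3LYP-D3(BJ)/def2-SVP in the gas phase. The third entry is a reaction energy of -17.3 kcal/mol in electronic energy between the separate, relaxed molecules of the two sides at ωB97X-D/def2-TZVP//B3LYP-D3(BJ)/def2-SVP in the gas phase. The row closes with a reaction energy of -17.9 kcal/mol in electronic energy between the separate, relaxed molecules of the two sides at ωB97X-D/6-311+G(d,p)//B3LYP-D3(BJ)/def2-SVP in the gas phase.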